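Study notes, starting at the reacting atoms. In the pyrone `O=c1o[cH:2][cH:5][cH:1][c:4]1C(F)(F)F`, C4 carries the trifluoromethyl group and is bonded to the lactone carbonyl carbon, while C2 carries a hydrogen and is bonded to the ring oxygen. In the alkyne `C[C:9]#[C:7]C=O`, C7 carries the formyl group and C9 carries the methyl group. The whole step as drawn: `O=c1o[cH:2][cH:5][cH:1][c:4]1C(F)(F)F.C[C:9]#[C:7]C=O>>C[C:9]1=[C:7](C=O)[C@@:4]2(C(F)(F)F)C(=O)O[C@@H:2]1[CH:5]=[CH:1]2`. As drawn, from left to right, this step is a Diels-Alder reaction of a 2-pyrone with an alkyne.

Keep straight which end goes where. Two bonds are new on the product side: C4-C7 joins the trifluoromethyl-bearing ring carbon to the formyl-bearing alkyne carbon, and C2-C9 joins the oxygen-bearing ring carbon to the methyl-bearing alkyne carbon. No link between two atoms is gone as drawn; the old bonds that change do so in drawn order. Writing the pyrone with localised bonds, C4-C1 and C5-C2 are its ring double bonds, and each drops to a single bond. C1-C5 rises to a double bond. C7-C9, drawn triple in the alkyne, is drawn double in the product. The product `C[C:9]1=[C:7](C=O)[C@:4]2(C(F)(F)F)[CH:1]=[CH:5][C@H:2]1OC2=O` is a bridged bicyclic lactone. C4 and C2 are its bridgeheads, linked by three two-atom bridges: C7 and C9, C1 and C5, and the lactone carbonyl carbon with the ring oxygen. C4 now has four carbon neighbours, C2 has an oxygen, two carbons and a hydrogen, and both are drawn as stereocentres.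

Only the level of the energy changes: the geometries are those of B3LYP-D3(BJ)/def2-SVP; the energies are electronic, in the gas phase; each reaction energy is taken between the separate, relaxed molecules of the two sides. At B3LYP-D3(BJ)/def2-SVP this step's reaction energy is -37.5 kcal/mol; at B3LYP-D3(BJ)/def2-TZVP it is -28.5 kcal/mol, a shift of +9.0 kcal/mol. For this class (389 counted steps), the same change of level shifts the reaction energy by +7.0 kcal/mol in the median, by +6.3 kcal/mol to +8.0 kcal/mol in eight of ten; this step, one of those counted, lies over that span. As to a further step of the class, the reaction energy at B3LYP-D3(BJ)/def2-TZVP is estimated as the one at B3LYP-D3(BJ)/def2-SVP plus 7.0 kcal/mol, give or take 1.0 kcal/mol, as far as that span reaches from the median; that margin is on the change of level alone. Worked on this step, -37.5 kcal/mol plus 7.0 kcal/mol makes -30.5 kcal/mol; the calculation at B3LYP-D3(BJ)/def2-TZVP has -28.5 kcal/mol, 2.0 kcal/mol away, outside the margin. This step's reaction energy is better taken from ωB97M-V/def2-TZVP, which on the same geometries gives -39.0 kcal/mol.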